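`C[S@@:8](=[O:2])[CH2:3][CH2:4]C=O>>C[S:8][OH:2].O=C[CH:4]=[CH2:3]` and `C[S@:8](=[O:2])[CH2:3][CH2:4]c1ccc(Br)cc1>>C[S:8][OH:2].Brc1ccc([CH:4]=[CH2:3])cc1`.

Each of the two reactions drawn here, read from left to right, is a sulfoxide syn elimination.

The single change between the two structures lies on C4: the formyl member carries a formyl group there, and the 4-bromophenyl member carries a 4-bromophenyl ring. Each reactant is a methyl sulfoxide. Sulfur S8 bears a methyl group, the oxygen O2 and the methylene carbon C3; C3 is joined to C4, and C4 holds H4 beside the varied group. The formyl member's reactant is an aldehyde, with its carbonyl carbon attached to C4. In the 4-bromophenyl member, C4 is attached to a benzene ring with bromine para to that bond. In both members the same bonds change: H4-C4 breaks, H4-O2 forms, and C3-S8 breaks, while C4-C3 rises to a double bond and S8-O2 drops to a single bond. The methyl group on S8 stays untouched. The varied group sits directly on a reacting atom, C4. S8 and O2 stay bonded in the sulfur product common to both members, methanesulfenic acid, `CSO`. The other product keeps the varied group: acrolein, `C=CC=O`, from the formyl member, and the brominated alkene `C=Cc1ccc(Br)cc1` from the 4-bromophenyl member.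

Gaps of 1.0 kcal/mol or less are left uncalled; both media use one set of geometries, optimised in the gas phase; the kind of energy and the level stay the same throughout: electronic energy, at B3LYP-D3(BJ)/def2-SVP; for either member a barrier is the height above the reactant at its lowest located minimum. In the gas phase one finds a barrier of 13.7 kcal/mol for the formyl member and of 23.6 kcal/mol for the 4-bromophenyl member; the formyl member's is the lower by 9.9 kcal/mol. The formyl member's barrier stands at 15.5 kcal/mol and the 4-bromophenyl member's at 25.4 kcal/mol in a conductor-like polarizable continuum model of acetonitrile; the gap is 9.9 kcal/mol, and the lower barrier is the formyl member's. The change from the gas phase to the conductor-like model of acetonitrile moves the formyl member's barrier by +1.8 kcal/mol and the 4-bromophenyl member's by +1.8 kcal/mol; the gap, the 4-bromophenyl member's barrier less the formyl member's, stays at +9.9 kcal/mol: unchanged to the tenth. Taking the counted pairs of the class together, 74 pairs of 69 reactions, a barrier's move has a median size of 1.8 kcal/mol, a gap's move one of 0.5 kcal/mol, and eight of ten gaps move by no more than 1.5 kcal/mol; counted over the 59 pairs whose gap is called in the gas phase: the same order in the conductor-like model of acetonitrile in 53, the other order in 2, too close to call in 4; the count takes in this pair too. Should a further pair of this class come up, the gap in the gas phase stands for the gap in the conductor-like model of acetonitrile, give or take 1.5 kcal/mol in eight cases of ten; a single barrier is another matter: its median move, 1.8 kcal/mol, is at least twice the gap's, 0.5 kcal/mol; the 1.5 kcal/mol comes from the spread of the gaps' moves and says nothing of the error of the continuum model. Here the gap moves by 0.0 kcal/mol, which is within the allowance of 1.5 kcal/mol; the order of the two holds, with the formyl member the lower in the gas phase as in the conductor-like model of acetonitrile.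

How often such an estimate holds was counted on some computed cases of the class; for further cases it may hold less often.

The def2-SVP basis is too small for the bonds of oxidised sulfur. Outside that comparison, on the same geometries, the more reliable ωB97M-V/def2-TZVP gives gas-phase barriers of 22.2 kcal/mol for the formyl member and 34.5 kcal/mol for the 4-bromophenyl member.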